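Look at the groups on the reacting atoms in this drawing: `[CH:4]#[N+:8][CH2-:6].COC(=O)[C:2](SC)=[CH2:3]>>COC(=O)[C@@:2]1(SC)[CH2:6][N:8]=[CH:4][CH2:3]1`. The step drawn here, read from left to right, is a 1,3-dipolar cycloaddition of a nitrile ylide to an alkene.

What sits at each reacting atom on the left? In the nitrile ylide, C4 bears one hydrogen and is triple-bonded to N8. N8 carries a formal positive charge, and C6, a methylene end, carries a formal negative charge. In the alkene, you see C3 as a methylene end, while C2 bears a methyl ester group and a methylthio group. And what stands on the right? The product is a neutral five-membered ring with one nitrogen atom in it. Which bonds are new? You find two: C4-C3 forms, and C6-C2 forms. Which bonds are gone? No pair of bonded atoms comes apart, but C3-C2 drops to a single bond, and the carbon-nitrogen triple bond at C4 appears as a double bond. Where have the formal charges gone? Neither N8 nor C6 carries one in the product. Where do you find the groups of the alkene? Both stand on the ring atom C2, which is drawn with a defined configuration, and C3 and C6 are ring methylene groups.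

The two levels differ in how the energy is computed, not in the structures: the geometries are those of B3LYP-D3(BJ)/def2-SVP; reaction energies are differences between the separate, relaxed molecules of the two sides; all energies are electronic energies in the gas phase. This step's reaction energy is -70.1 kcal/mol at B3LYP-D3(BJ)/def2-SVP and -76.5 kcal/mol at ωB97M-V/def2-TZVP; that is a shift of -6.4 kcal/mol. In this class, with 262 steps counted, shifts run from -7.9 kcal/mol to -5.8 kcal/mol in eight cases of ten, with a median of -6.6 kcal/mol; among those counted, this step lies inside that span. As to a further step of the class, the estimate of the reaction energy at ωB97M-V/def2-TZVP is the value at B3LYP-D3(BJ)/def2-SVP less 6.6 kcal/mol, usually to within 1.3 kcal/mol, as far as that span reaches from the median; it is the shift's spread that the margin measures: how near either level comes to the true value is another matter. On this step: -70.1 kcal/mol less 6.6 kcal/mol gives -76.7 kcal/mol; the value computed at ωB97M-V/def2-TZVP is -76.5 kcal/mol; the two values lie 0.2 kcal/mol apart, inside the margin.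

How often such an estimate holds was counted on some computed cases of the class; for further cases it may hold less often.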